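The first reaction is drawn as `C[N:12]=[O:10].C/C=C\[NH2:6]>>C/C=C\[NH:6][N:12](C)[OH:10]`, and the second reaction as `N[C:5](=O)[O:7]O.N[C:1](O)=[O:3]>>N[C@:1](O)([O:3][C:5](N)=O)[O:7]O`.

In the first reaction the starting materials are nitrosomethane, `C[N:12]=[O:10]`, and the amine `C/C=C\[NH2:6]`. Nitrosomethane is a methyl group on a nitrogen, N12, and that nitrogen holds a double bond to oxygen O10. The amine is a three-carbon chain with a carbon-carbon double bond; a methyl group stands on one alkene carbon and the amino group on the other, cis to each other as drawn. Its amino nitrogen, N6, carries two hydrogens, and one of them is named H6. Reading across the arrow atom by atom gives four changes. N6-H6 breaks. Which atom of the nitroso group takes which end of that broken bond? N12-N6 forms and joins the two nitrogens. O10-H6 forms and places the hydrogen on the oxygen. N12-O10 drops to a single bond. In the product `C/C=C\[NH:6][N:12](C)[OH:10]`, N12 bears the methyl group, a hydroxyl group built from O10 and the former H6, and N6. N6 keeps its bond to the alkene carbon and one hydrogen, and the cis carbon-carbon double bond passes through unchanged. The nitroso group of the start has become a nitrogen with a hydroxyl group on it, and a nitrogen-nitrogen bond now links the two halves of the product. At the transition state the reacting atoms form a ring of four atoms: N12, N6, H6 and O10.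

All barriers here stand at ωB97M-V/def2-TZVP on geometries from B3LYP-D3(BJ)/def2-SVP in the gas phase; each barrier is counted from the separated molecules. Zero-point and thermal terms come from a frequency calculation at B3LYP-D3(BJ)/def2-SVP, at 298.15 K. The barrier of the first reaction, kind by kind, in kcal/mol: 40.8 (electronic energy), 40.7 (with zero-point energy), 39.8 (enthalpy), 52.6 (free energy, harmonic, 1 atm), 51.1 (free energy, low modes after Grimme, 1 M).

The second reaction starts from peroxycarbamic acid, `N[C:5](=O)[O:7]O`, and carbamic acid, `N[C:1](=[O:3])O`. In the peracid, carbon C5 carries an amino group, a carbonyl oxygen and O7, and O7 bears a hydroxyl group, which gives an oxygen-oxygen bond at the start. In carbamic acid, carbon C1 carries an amino group, a hydroxyl group and a double bond to O3. The arrow here also gives four changes. C5-O7 breaks. O7-C1 forms. C5-O3 forms. C1-O3 drops to a single bond. Every atom in these four bonds is carbon or oxygen. The hydroperoxy group, O7 with its hydroxyl, passes from C5 to C1, while the rest of the peracid, the unit around C5, settles on O3. In the product `N[C:5](=O)[O:3][C@:1](N)(O)[O:7]O`, C1 holds four single bonds, to the amino group, the hydroxyl group, O3 and O7. These four groups are all different, and C1 is a stereocentre, drawn with one configuration. O3 now bridges C1 and C5, and C5 keeps its amino group and its carbonyl oxygen. The oxygen-oxygen bond stays intact across the arrow, and the carbonyl group of carbamic acid is gone. At the transition state the reacting atoms form a ring of four atoms: C1, O3, C5 and O7.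

The second reaction's barrier in kcal/mol: electronic energy 45.5; with zero-point energy 46.9; enthalpy 45.4; free energy (harmonic, 1 atm) 61.1; free energy (low modes after Grimme, 1 M) 59.2. From 1 atm to 1 M both free-energy barriers fall by 1.9 kcal/mol at 298.15 K (RT ln 24.46): in each reaction two molecules become one saddle point. What is left of the last step once the standard state is set aside, +0.4 in the first reaction and 0.0 kcal/mol in the second, is the low modes' treatment after Grimme.

In each drawing a single bond breaks and its two ends add across a double bond to oxygen. The bond that breaks joins nitrogen to hydrogen in the first reaction and carbon to oxygen in the second reaction. The double bond that gives way joins nitrogen to oxygen in the first reaction and carbon to oxygen in the second reaction. Each reaction has two bonds that form, one that breaks and one that drops to a single bond, and each transition state holds a ring of four reacting atoms. In both drawings every atom on the left of the arrow reappears on the right. The new features differ: a nitrogen-nitrogen bond beside a hydroxyl group at the end of the first reaction, and a stereocentre bearing a peroxy unit at the end of the second reaction. Where the bonds to hydrogen sit in the drawings marks the pair: in the first reaction a hydrogen is among the atoms whose bonds form or break, in the second reaction none is; both start from two molecules and end as one; the two are paired because their electronic barriers lie within 5.0 kcal/mol, their heavy atoms within three, they share no molecule and are not of one class. The second reaction's barrier is the higher in both: by 4.7 kcal/mol in electronic energy and by 8.1 kcal/mol in free energy (low modes after Grimme, 1 M), a gap wider by 3.4 kcal/mol. Zero-point energy gives -1.5, the step to enthalpy +0.6, the step to free energy -2.9 and the last step +0.4 kcal/mol to the first reaction's barrier less the second's; a plus raises the first reaction's barrier against the second's. Of the four steps the step to free energy moves the gap most; that step leads in 42 of every 100 pairs of this kind (a hydrogen at the changing bonds in one reaction alone; both from two molecules to one) chosen as this one is, computed alike, in which one step leads at all; the step to free energy and the step to enthalpy pull against each other. Going from enthalpy to free energy (harmonic, 1 atm) moves the second reaction's barrier by +15.7 and the first reaction's by +12.8 kcal/mol: the second reaction's step is the higher by 2.9 kcal/mol. Of the first reaction's step of +12.8 kcal/mol from enthalpy to free energy (harmonic, 1 atm), translation gives +10.6, rotation +5.2, the vibrations -3.0 kcal/mol. The second reaction: translation +10.9, rotation +6.0, vibrations -1.2 kcal/mol: together the step of +15.7 kcal/mol from enthalpy to free energy (harmonic, 1 atm). The gap between the two steps comes from the vibrations, 1.8 kcal/mol, and, the same way, from the motion of whole molecules (translation and rotation), 1.1 kcal/mol; the larger of the two differences comes from the vibrations in 17 of 100 pairs of this kind in which this step leads. As in 67 of 100 pairs of this kind, the reaction with a hydrogen among the atoms whose bonds form or break has the lower zero-point step; this share is counted over all pairs of the kind, and asks only which zero-point step is the lower.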